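In the step `FC(F)[C@@:9]([CH:2]=[O:5])([O-:8])[CH:4](F)F>>FC(F)[C:9]([C@H:2]([O-:5])[CH:4](F)F)=[O:8]`, the bond C4-C2 has to be made and the bond C9-C4 has to be broken. The step drawn here, read from left to right, is an alpha-ketol rearrangement of an alkoxide, a carbon group passing from the carbinol carbon to the carbonyl carbon. On the left, C9 carries four groups: the negatively charged oxygen O8, the formyl carbon C2 with its double bond to O5, a difluoromethyl group built on C4, and a second difluoromethyl group. On the right, the second difluoromethyl group remains on C9, which now bears O8 as a ketone oxygen, while C2 holds a hydrogen, C4 and the negatively charged oxygen O5. The drawing also asks for changes at the oxygens: O8-C9 rises to a double bond and C2-O5 drops to a single bond. The formal charge stands on O8 in one structure and on O5 in the other. O5 stays on C2 and O8 stays on C9 in both structures, so the oxygens themselves do not pass between carbons, and C9 and C2 remain joined on both sides. C4 keeps its hydrogen and its two fluorines throughout. What the structures leave open is a matter of numbers: the height of the climb, its position on the path, and the order in which C9 gives up C4 and C2 receives it.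

Two conventions apply from here on. Unless something else is named, an energy here is an electronic energy at B3LYP-D3(BJ)/ma-def2-SVP (with p functions on hydrogen) in a conductor-like polarizable continuum model of water, and a barrier is counted from the minimum at the reactant end of the path; the geometries were optimised in that medium too. By bond order is meant the Wiberg bond order in the IAO basis, by charge the IAO charge.

The atom to watch along the path is C4, bonded to C9 on the left and to C2 on the right. 3% of the way along the stretch of the path in which the bonds change the electronic energy at B3LYP-D3(BJ)/ma-def2-SVP (with p functions on hydrogen) in a conductor-like polarizable continuum model of water lies 9.1 kcal/mol above the minimum at the reactant end of the path; C4-C2 measures 2.35 Å (bond order 0.02), C9-C4 measures 1.66 Å (0.82). Where does the transition state lie? The transition state is reached at 50% of the stretch of the path in which the bonds change. And how does its position read by the bond orders of C4-C2 and C9-C4? Early or late is judged here by the bond orders: on average the two forming and breaking bonds have come 51% of their way at the transition state (early under 40%, late over 60%), which makes it central; the place on the way, in per cent of the stretch, is a second measure. How high does the path climb to reach it? The calculation puts the climb at a barrier of 24.7 kcal/mol at B3LYP-D3(BJ)/ma-def2-SVP (with p functions on hydrogen) in a conductor-like polarizable continuum model of water, in electronic energy, above the minimum at the reactant end of the path. Beside it stands a barrier of 29.0 kcal/mol at ωB97M-V/def2-TZVP//B3LYP-D3(BJ)/ma-def2-SVP (with p functions on hydrogen) in a conductor-like polarizable continuum model of water, in electronic energy, above the minimum at the reactant end of the path.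

Do C9-C4 and C4-C2 change together, or one after the other? Along the path C4-C2 lags behind C9-C4. C9-C4 reaches half of its change at 34% of the stretch of the path in which the bonds change, while C4-C2 reaches half of its change at 64% of that stretch. Along the path the bonds change in one stage.

The bond to look at next is C4-C2, the new link on C2. 73% of the way along the stretch of the path in which the bonds change the electronic energy at B3LYP-D3(BJ)/ma-def2-SVP (with p functions on hydrogen) in a conductor-like polarizable continuum model of water lies 20.4 kcal/mol above the minimum at the reactant end of the path; C4-C2 measures 1.92 Å (bond order 0.59), C9-C4 measures 2.37 Å (0.10). At 73% of that stretch the path is not yet at its end: the energy there lies 19.4 kcal/mol above the minimum at the product end of the path. Overall the calculation gives a 1.0 kcal/mol reaction energy at B3LYP-D3(BJ)/ma-def2-SVP (with p functions on hydrogen) in a conductor-like polarizable continuum model of water, in electronic energy, between the minima at the two ends of the path.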